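A: Three rings sit in this molecule: a benzene ring bearing methoxy and bromo groups, a cyclopropane, and a second benzene ring bearing a chloro group. An amide links the first ring to the cyclopropane, and the chlorophenyl ring hangs on the neighbouring carbon of the cyclopropane.

`[c:6]1([O:5]C)[c:1](ccc(c1)Br)[NH:7][C:2]([C@H]1C[C@@H]1c1cc(Cl)ccc1)=[O:3]`

B: What turns here?

A: No bond forms or breaks: this is a turn around the bond from carbon to nitrogen in an N-aryl amide. C2 carries O3 and the cyclopropane, while N7 carries H7 and C1 of the bromo ring. O5 hangs on C6, the ring carbon bonded to C1, and the bromo group sits across the ring from N7.

B: Where do the geometries come from?

A: Energies and structures are those of the neural network potential OrbMol v2.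

B: The drawing leaves plenty open, then. Which groups change sides of the carbonyl? Does C2-N7 keep its length during the turn? Does N7 keep its shape? What becomes of the contact between H7 and O5? Does the bromo ring stay put?

A: C1 and H7 trade places: C1 is on the side of O3 at the outset, H7 at the finish. At the top both groups on N7 lean toward O3, one on each face of the carbonyl plane. The torsion O3-C2-N7-H7 runs from about 180° at the outset to 57° at the top and to about 0° at the finish. The torsion O3-C2-N7-C1 reads -65° at the top, against about 0° at the outset and about -170° at the finish.

B: And the bond itself?

A: C2-N7 comes to 1.46 Å at the top, against 1.37 Å at the outset and 1.37 Å at the finish. C2-O3 reads 1.20 Å at the top, against 1.22 Å at the outset and 1.22 Å at the finish. The sum of the three bond angles at N7 goes from 360° at the outset to about 335° at the top and to 359° at the finish.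

B: Now the methoxy oxygen.

A: The contact H7···O5 goes from 2.1 Å through 3.7 Å at the top to 3.4 Å.

B: And the bromo ring?

A: The group joined through C1-N7 turns as well. The departure from flat about C1-N7 runs from about 0° at the outset to about 50° at the top and to about 60° at the finish.

B: What stands behind these energies?

A: OrbMol v2 aims to copy ωB97M-V with def2-TZVPD.

B: What does the turn cost?

A: The zero is the starting minimum, with gas-phase electronic energy. The turn needs a climb of 16.1 kcal/mol to the saddle point. The path was traced from one initial conformer.

B: Where does it land?

A: The step ends 1.2 kcal/mol above its start. The finish faces a return barrier of 14.9 kcal/mol.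

B: Which routes over the top did we follow?

A: Just one of the two paths over the top was followed.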